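`[CH:5]#[N+:4][NH-:3].CCO[C:9]1=[CH:7]CCCC1`

Notes to self on this step. Start with the atoms that react. In the first partner, C5 carries one hydrogen and a triple bond to N4. N4 has no hydrogen and bears the formal plus charge, and N3 next to it carries one hydrogen and the formal minus charge. In the second partner, C9 carries the ethoxy group through its oxygen and is double-bonded to C7, which carries one hydrogen. Both sit in a six-membered carbon ring, and each has a ring methylene next to it.

The reaction as drawn: `[CH:5]#[N+:4][NH-:3].CCO[C:9]1=[CH:7]CCCC1>>CCO[C@@:9]12CCCC[C@@H:7]1[CH:5]=[N:4][NH:3]2`

The step drawn here, read from left to right, is a 1,3-dipolar cycloaddition of a nitrile imine to an alkene.

Reading across the two sides, C5-C7 forms, N3-C9 forms, and C7-C9 drops to a single bond. The product carries a new five-membered ring, with C5, N4, N3, C9 and C7 as its members, joined to the carbon ring along C7-C9. C9 now holds the ethoxy group, N3 and two ring carbons. C5 keeps its hydrogen and has a double bond to N4.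

Conventions for everything below: unless something else is named, barriers are counted from the complex of the two partners and given in electronic energy, in the gas phase, at B3LYP-D3(BJ)/def2-SVP. Also for later use, the bond orders are of Wiberg's kind, in the IAO basis and the charges are IAO charges.

Now follow the path from the reactant end. Where does the transition state lie? The transition state is reached at 24% of the stretch of the path in which the bonds change. Judged by how far the bond changes have come at the transition state, 24% on average (under 40% early, over 60% late), the transition state is early; the per cent of the stretch says where it lies on the way, which is another measure.

Look at C5, C7, N3 and C9 at that point. 24% of the way along the stretch of the path in which the bonds change, the electronic energy at B3LYP-D3(BJ)/def2-SVP in the gas phase lies 12.3 kcal/mol above the complex of the two partners; C5-C7 measures 2.13 Å (bond order 0.35), N3-C9 measures 2.66 Å (0.13).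

How high is the climb? The calculation puts it at a barrier of 12.3 kcal/mol at B3LYP-D3(BJ)/def2-SVP in the gas phase, in electronic energy, above the complex of the two partners. Beside it stands a barrier of 15.5 kcal/mol at ωB97M-V/def2-TZVP//B3LYP-D3(BJ)/def2-SVP in the gas phase, in electronic energy, above the complex of the two partners.

Which of the two new bonds has come further at the saddle point? C5-C7 is further along than N3-C9 at the transition state.

Do the two new bonds change together or one after the other? Along the path C5-C7 changes before N3-C9. In numbers, C5-C7 has made half of its change by 32% of the stretch of the path in which the bonds change. For the other bond, N3-C9 has made half of its change by 63% of that stretch. Along the path the bonds change in one stage.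

Now keep the eye on N3 and C9, where the second new bond closes, with C5 and C7 beside them. 76% of the way along the stretch of the path in which the bonds change, the electronic energy at B3LYP-D3(BJ)/def2-SVP in the gas phase lies 19.5 kcal/mol below the complex of the two partners; C5-C7 measures 1.54 Å (bond order 0.96), N3-C9 measures 2.04 Å (0.62).

At 76% of that stretch the path is not yet at its end: the energy there lies 36.6 kcal/mol above the minimum at the product end of the path. Over the whole step the calculation gives a -56.1 kcal/mol reaction energy at B3LYP-D3(BJ)/def2-SVP in the gas phase, in electronic energy, between the minima at the two ends of the path.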